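`C[N:3]([C:1](C(F)F)=[O:7])[Si:6](C)(C)C>>C/[N:3]=[C:1](\C(F)F)[O:7][Si:6](C)(C)C`

`C[N:3]([C:1](c1cccnc1)=[O:7])[Si:6](C)(C)C>>C/[N:3]=[C:1](\c1cccnc1)[O:7][Si:6](C)(C)C`

Read from left to right, both reactions drawn here are of one class: each is a 1,3-shift of a silyl group from nitrogen to oxygen.

The single change between the two structures is the group on C1. In the difluoromethyl member it is one carbon bearing two fluorine atoms and a hydrogen; in the 3-pyridyl member it is a pyridine ring, six atoms with one nitrogen, joined through a carbon separated from the ring nitrogen by one further carbon. Everything else is common to the two reactants: each is an amide in which C1 carries the carbonyl oxygen O7 and the nitrogen N3, and N3 carries a methyl group and a trimethylsilyl group bound through Si6. In each reaction the Si6-O7 bond forms and the Si6-N3 bond breaks. N3-C1 rises to a double bond, and C1-O7 drops to a single bond. The varied group is bonded directly to C1, the atom between N3 and O7, and lies two bonds from each of them. C1 belongs to neither the bond that forms nor the bond that breaks. Each product is a silyl imidate: N3 keeps its methyl group and is doubly bonded to C1, which carries O7 with the silyl group on it and the varied group.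

Which barrier is the lower is said only for gaps over 1.0 kcal/mol; every barrier below is computed at B3LYP-D3(BJ)/def2-SVP in the gas phase; no structure is optimised anew for the other kind of energy: geometries and harmonic frequencies are those of B3LYP-D3(BJ)/def2-SVP; a barrier means, for both members, the height above the reactant at its lowest located minimum; a free energy here means 298.15 K and an ideal gas at 1 atm for every molecule. The barriers in electronic energy are 20.5 kcal/mol for the difluoromethyl member and 16.8 kcal/mol for the 3-pyridyl member, a gap of 3.7 kcal/mol with the 3-pyridyl member as the lower. In free energy the barrier is 19.4 kcal/mol for the difluoromethyl member and 16.9 kcal/mol for the 3-pyridyl member; between the two lies a gap of 2.5 kcal/mol, the 3-pyridyl member being the lower. Going from electronic energy to free energy, the barrier of the difluoromethyl member moves by -1.1 kcal/mol, that of the 3-pyridyl member by +0.1 kcal/mol; the gap, the 3-pyridyl member's barrier less the difluoromethyl member's, goes from -3.7 kcal/mol to -2.5 kcal/mol: a move of 1.2 kcal/mol. Taking the counted pairs of the class together, 236 pairs of 163 reactions, a gap moves by 0.5 kcal/mol in the median where a barrier moves by 0.6 kcal/mol (sizes alone), and by 1.2 kcal/mol or less in eight pairs of ten; where the gap is called in electronic energy, in 158 pairs, the order holds in free energy in 127, turns in 2 and is too close to call in 29; this pair is among those counted. When a further pair of the class is taken up, the gap in free energy is estimated as the gap in electronic energy, plus or minus 1.2 kcal/mol in eight cases of ten; a single barrier moves further, though by less than twice as much: 0.6 kcal/mol in the median against 0.5 kcal/mol; what is counted is what the change of the kind of energy does to a pair's gap, not the error of the harmonic treatment. For this pair the gap's move is 1.2 kcal/mol: within the 1.2 kcal/mol that covers eight cases of ten; and the order stands: the lower barrier is the 3-pyridyl member's in electronic energy and in free energy.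

How often such an estimate holds was counted on some computed cases of the class; for further cases it may hold less often.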